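`C[CH:2]=[C:4]=O.[N-:7]=[N+:9]=[O:6]`

Let us put the bonds on the board: C2-N7 forms and C4-O6 forms, and those are the two new bonds of this step. The partners are `C[CH:2]=[C:4]=O`, where C2 carries a methyl group and a hydrogen and C4 carries the outer oxygen, and `[N-:7]=[N+:9]=[O:6]`, a chain of three atoms with N9 in the middle. N7 is drawn with the negative formal charge, N9 with the positive one. Each end of that chain meets one carbon, and we arrive at `C[CH:2]1[N:7]=[N:9][O:6][C:4]1=O`, a ring of five atoms as drawn. Along the way C2-C4 and N9-O6 each drop to a single bond. At the saddle point the reacting atoms form a ring of five atoms as well.

We need a convention for the energies, and here it is: what follows is electronic energy at B3LYP-D3(BJ)/def2-SVP in the gas phase wherever nothing else is named, with each barrier counted from the separated molecules. The saddle point and the minima on both sides were optimised at B3LYP-D3(BJ)/def2-SVP; every other level is a single point on those structures.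

Now our questions. How high is the climb at the level that found the geometries? What comes out when we hand the same structures to each of the other levels?

For the whole set of barriers the calculation tells us this much: keeping the structures of the saddle point and of the minima on both sides as B3LYP-D3(BJ)/def2-SVP gave them, the barrier in electronic energy above the separated molecules in the gas phase is 26.5 kcal/mol at B3LYP-D3(BJ)/def2-SVP, 30.5 kcal/mol at B3LYP/def2-SVP and 35.2 kcal/mol at M06-2X/def2-TZVP.

What does the dispersion term contribute here? Comparing with and without it, we see that at B3LYP-D3(BJ)/def2-SVP, in electronic energy, the D3(BJ) dispersion term lowers the barrier, counted from the separated molecules, by 4.0 kcal/mol.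

That leaves the remaining level and its distance from the geometry's own. Here we write that, set against B3LYP-D3(BJ)/def2-SVP, M06-2X/def2-TZVP//B3LYP-D3(BJ)/def2-SVP raises the barrier, counted from the separated molecules, by 8.7 kcal/mol, both in electronic energy in the gas phase.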